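Student: In this allyl aryl ether, where along the path do the two main bonds change, and how high is the climb?

Start with what the drawing shows. The reactant is `FC(F)(F)O[c:7]1[c:9]([O:3][CH2:2][CH:10]=[CH2:1])cc[cH:6][cH:5]1`. A six-membered carbon ring carries two oxygen substituents on neighbouring carbons. C9 bears the ether oxygen O3, and O3 is bonded to the methylene carbon C2 of an allyl group, which runs on through C10 to the terminal carbon C1. The neighbouring ring carbon, C7, bears a trifluoromethoxy group. In the product, `FC(F)(F)O[C@:7]1([CH2:1][CH:10]=[CH2:2])[C:9](=[O:3])C=C[CH:6]=[CH:5]1`, C7 has four substituents, among them the allyl group and the trifluoromethoxy group, and C9 is a carbonyl carbon. So C7-C1 forms and O3-C2 breaks. Along with that, C9-O3 rises to a double bond, C2-C10 rises to a double bond, and C10-C1 drops to a single bond. Six of the labelled atoms make up the ring at the transition state, in the boat shape, and a changing bond lies outside that ring.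

What would one expect from the structures alone? A forecaster reasoned that the ring gives up its cyclic conjugation in this step and that the boat arrangement should cost extra energy. It reasoned that the trifluoromethoxy group on C7 should make that carbon a poorer partner for C1, which should push the barrier up further. The forecaster thought the carbon-oxygen bond would be weak and would stretch first, while the new carbon-carbon bond was expected to trail because the ring carbon should resist bonding. The forecaster argued that the product could not recover its ring conjugation, so the transition state should be late. It pictured a single transition state and expected no intermediate or plateau on the way.

Now walk the path. Two conventions come in here: energies are given in electronic energy at B3LYP-D3(BJ)/def2-SVP in the gas phase, unless something else is named, and a barrier is counted from the minimum at the reactant end of the path, and bond orders are Wiberg bond orders in the IAO basis.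

Look at the ether linkage and at the gap between the allyl terminus and the ring. In the calculation, 27% into the stretch of the path in which the bonds change, the electronic energy at B3LYP-D3(BJ)/def2-SVP in the gas phase stands at 28.6 kcal/mol above the minimum at the reactant end of the path; C7-C1 is 2.55 Å long (bond order 0.09), O3-C2 is 1.92 Å long (0.56).

Next, turn to the product end and check the same two contacts again. There, 97% into that stretch the energy stands at 24.3 kcal/mol; C7-C1 is 1.70 Å long (bond order 0.84), O3-C2 is 2.59 Å long (0.02).

As to the sequence, the blind forecast that O3-C2 would change before C7-C1 along the path holds: along the path O3-C2 changes before C7-C1.

Where does the top of the path sit between those two points? The transition state lies at 58% of the stretch of the path in which the bonds change. On the question of its position, the blind forecast that the transition state would be late does not hold: judged by how far the bond changes have come, the transition state is central.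

The forecast that the path would run in one stage holds: along the path the bonds change in one stage.

Now the height. The path's own summit corresponds to a barrier of 36.3 kcal/mol in electronic energy above the minimum at the reactant end of the path at B3LYP-D3(BJ)/def2-SVP in the gas phase. A single-point energy on the same geometries yields a barrier of 43.0 kcal/mol in electronic energy above the minimum at the reactant end of the path at ωB97M-V/def2-TZVP//B3LYP-D3(BJ)/def2-SVP in the gas phase. For the first of these two heights, the blind forecast of 36.0 kcal/mol for the barrier in electronic energy above the minimum at the reactant end of the path at B3LYP-D3(BJ)/def2-SVP in the gas phase lies 0.3 kcal/mol under the calculated value and counts as a hit.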